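The step `CC(C)(C)c1cccc(=[S:6])[nH:7]1.[OH2:5]>>CC(C)(C)c1cccc([SH:6])[n:7]1.[OH2:5]` forms H7-O5 and S6-H5 and breaks H7-N7 and O5-H5: one water molecule takes H7 from the ring nitrogen N7 and passes its own H5 to the sulfur S6. Two members of this reaction are compared, and they differ in one group. The tert-butyl member starts from `CC(C)(C)c1cccc(=[S:6])[nH:7]1`, the fluoro member from `Fc1cccc(=[S:6])[nH:7]1`. In each, the group stands on a ring carbon bonded to N7, and S6 stands on the other ring carbon bonded to N7. The carbon that carries the group gains and loses no bond of its own, but it is next to N7, the atom at which H7-N7 breaks. How high is the barrier in each member? What happens at the bond beside the change, and what happens at the three other bonds? Where does each member end?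

For the barrier, the level is ωB97M-V/def2-TZVP//B3LYP-D3(BJ)/ma-def2-SVP (with p functions on hydrogen) in a conductor-like polarizable continuum model of water, the energies are given in electronic energy and a barrier is counted from the separated molecules, unless something else is named; the geometries were optimised in that medium too. In the calculation, going from the fluoro member to the tert-butyl member raises the barrier in electronic energy above the separated molecules at ωB97M-V/def2-TZVP//B3LYP-D3(BJ)/ma-def2-SVP (with p functions on hydrogen) in a conductor-like polarizable continuum model of water by 6.9 kcal/mol, from 6.5 kcal/mol to 13.4 kcal/mol.

Each member has a saddle point of its own to inspect, and bond orders are Wiberg bond orders in the IAO basis and charges are IAO charges, at B3LYP-D3(BJ)/ma-def2-SVP (with p functions on hydrogen). The inspection opens at the nitrogen: H7-N7 at the transition state of the fluoro member, 1.58 Å, is longer than that bond at the transition state of the tert-butyl member, 1.49 Å. How far has H7 come towards the oxygen? H7-O5 at the transition state of the tert-butyl member, 1.09 Å, is longer than that bond at the transition state of the fluoro member, 1.05 Å. What of the transfer of H5? At the oxygen, O5-H5 at the transition state of the fluoro member, 1.16 Å, is shorter than that bond at the transition state of the tert-butyl member, 1.22 Å, and at the sulfur, S6-H5 at the transition state of the fluoro member, 1.73 Å, is longer than that bond at the transition state of the tert-butyl member, 1.65 Å.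

How evenly do the bonds change within each member? For the fluoro member, H7-N7 and H7-O5 are about equally far along at the transition state of the fluoro member, and at the transition state of the fluoro member, H7-N7 is further along than O5-H5. For the tert-butyl member, H7-N7 and H7-O5 are about equally far along at the transition state of the tert-butyl member, and H7-N7 is further along than O5-H5 at the transition state of the tert-butyl member. The sulfur bond is taken up separately: at the transition state of the fluoro member, S6-H5 is less advanced than H7-N7, and at the transition state of the tert-butyl member, H7-N7 is further along than S6-H5. Where on the path does each saddle point lie? The transition state of the fluoro member is central, whereas the transition state of the tert-butyl member is late.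

The charges on the heavy reacting atoms come next. At the nitrogen, the charge on N7 at the transition state of the tert-butyl member, -0.27 e, is more positive than that at the transition state of the fluoro member, -0.30 e, and at the oxygen, the charge on O5 at the transition state of the tert-butyl member, -0.61 e, is more negative than that at the transition state of the fluoro member, -0.57 e. At the sulfur, the charge on S6 at the transition state of the fluoro member, -0.36 e, and that at the transition state of the tert-butyl member, -0.34 e, are about the same. For the two hydrogens in transit, the charge on H7 at the transition state of the tert-butyl member, 0.32 e, is more negative than that at the transition state of the fluoro member, 0.35 e, and the charge on H5 at the transition state of the fluoro member, 0.27 e, is more positive than that at the transition state of the tert-butyl member, 0.24 e.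

Where does each member end? The reaction energy in electronic energy between the separate, relaxed molecules of the two sides at ωB97M-V/def2-TZVP//B3LYP-D3(BJ)/ma-def2-SVP (with p functions on hydrogen) in a conductor-like polarizable continuum model of water for the fluoro member, -1.0 kcal/mol, is lower than that for the tert-butyl member, 7.6 kcal/mol.

And how does the H7-N7 distance at the transition state stand beside the barrier?

In this pair the lower barrier in electronic energy above the separated molecules at ωB97M-V/def2-TZVP//B3LYP-D3(BJ)/ma-def2-SVP (with p functions on hydrogen) in a conductor-like polarizable continuum model of water goes with the longer H7-N7 distance at the transition state.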